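The question: which bonds does this step change, and what margin belongs on the barrier of a further step of its class? The reaction as drawn is `C[C:1](=O)[N+:8]1=[C-:9]C1>>C[C:1](=O)[C:9]1=[N:8]C1`, and its reacting atoms read off directly: an acetyl group sits on N8 through its carbonyl carbon C1, N8 carries a formal positive charge, and next to it in the ring stands C9 with a formal negative charge. Sorted by what happens to the bonds, this step stands with steps that start from one molecule, from a public data set, recomputed at one level, in which likewise a carbon-carbon bond forms and a carbon-nitrogen bond breaks. For the class it counts which bonds change and which of them share an atom, nothing else in the molecule; no member has more than 10 non-hydrogen atoms. The reactant is one molecule built on a three-membered ring of N8, C9 and a methylene carbon, with a double bond drawn between N8 and C9. C9 carries no hydrogen. C1 carries a methyl group and a doubly bonded oxygen, and its third bond goes to N8. The two formal charges stand on neighbouring atoms, so the molecule is neutral overall. C9-C1 forms and C1-N8 breaks in the same step. At the saddle point C1, N8 and C9 make up a ring of three atoms. In the product `C[C:1](=O)[C:9]1=[N:8]C1`, C9 bears the acetyl group through its new bond to C1, N8 has its two ring neighbours alone, and every atom is free of formal charge. The two barriers are taken from the minimum at the reactant end of the path; one level serves throughout, B3LYP-D3(BJ)/def2-SVP, for geometries and harmonic frequencies too; free energies are for an ideal gas at 1 atm, 298.15 K; in this class one molecule passes through the saddle point. Zero-point energy, thermal enthalpy and entropy all change on the way up; the first two changes, and minus the temperature times the third, make the electronic barrier a free energy of activation. This step has an electronic barrier of 27.6 kcal/mol; in free energy it stands at 28.4 kcal/mol: a correction of +0.8 kcal/mol. A lone molecule gives up neither its translation nor much of its rotation on the way up, so the entropy term stays small: +2.0 kcal/mol. In the 135 steps counted for this class the median correction is -1.6 kcal/mol, four in five from -3.1 kcal/mol to -0.2 kcal/mol; this step's correction lies over that range. An estimate for a further step of the class: its electronic barrier with 1.6 kcal/mol taken off, give or take 1.5 kcal/mol; at least four counted steps in five bear that out. What the median correction gives here, 26.0 kcal/mol, misses the computed 28.4 kcal/mol by 2.4 kcal/mol: outside the margin.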